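`c1n[cH:4][n:2][n:5][cH:6]1.c1ccc(CC[C:8]#[CH:1])cc1`

C6-C1, C4-C8, C6-N5 and N2-C4 are the bonds to make and break in `c1n[cH:4][n:2][n:5][cH:6]1.c1ccc(CC[C:8]#[CH:1])cc1>>c1ccc(CC[c:8]2[cH:4]nc[cH:6][cH:1]2)cc1.[N:5]#[N:2]`.

The step drawn here, read from left to right, is a Diels-Alder reaction of a triazine or pyridazine with an alkyne in which dinitrogen leaves in the same kinetic step.

From the saddle point the path followed at this level leads down to the aromatic ring and dinitrogen and passes the bicyclic adduct's geometry without stopping at a minimum.

What stands on the left? One molecule is a triazine, a six-membered ring of three nitrogen and three carbon atoms. N5 and N2 are neighbours in that ring, with N2 bonded to C4 and N5 bonded to C6. C4 and C6 each carry a hydrogen. The other ring neighbour of C4 is the third nitrogen, and the other ring neighbour of C6 is an unlabelled carbon.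

What is the partner? It is a terminal alkyne, with C1 and C8 as its triply bonded carbons. C1 carries a hydrogen. C8 carries a two-carbon chain that ends in a phenyl ring.

What stands on the right? One product is dinitrogen, made of N5 and N2. The other is a pyridine that bears the chain. Its ring runs from C8 to C4, on to the nitrogen and the unlabelled carbon, then to C6 and C1, and back to C8.

Which bonds differ between the two sides? C6-C1 is a new bond and C4-C8 is a new bond. C6-N5 is lost and N2-C4 is lost. C1-C8 is a triple bond in the alkyne and a ring bond in the pyridine. N5-N2 is a ring bond in the triazine and the triple bond of dinitrogen.

Where does the chain end up? It stands on C8, and C4 lies between C8 and the ring nitrogen.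

Electronic energies in the gas phase are used throughout; reaction energies are differences between the separate, relaxed molecules of the two sides; the two levels differ in how the energy is computed, not in the structures: the geometries are those of B3LYP-D3(BJ)/def2-SVP.

For this step the calculation gives a reaction energy of -100.2 kcal/mol at M06-2X/def2-TZVP and of -101.7 kcal/mol at ωB97M-V/def2-TZVP: the reaction energy shifts by -1.5 kcal/mol.

Over 296 counted steps of this class, the same change of level shifts the reaction energy by -1.4 kcal/mol in the median, by -1.8 kcal/mol to -0.9 kcal/mol in eight of ten; among those counted, this step lies inside that span.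

For a further step in this class, the class's rule gives that step's reaction energy at ωB97M-V/def2-TZVP as the one at M06-2X/def2-TZVP less 1.4 kcal/mol, with a margin of 0.5 kcal/mol, that span's farthest reach from its median; the margin is on the shift between the two levels alone, not on how accurate either level is.

Worked on this step, -100.2 kcal/mol less 1.4 kcal/mol makes -101.6 kcal/mol, against -101.7 kcal/mol at ωB97M-V/def2-TZVP, 0.1 kcal/mol away, inside the margin; the rule aside, 1.5 kcal/mol separates the value at M06-2X/def2-TZVP from the value at ωB97M-V/def2-TZVP.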